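`CS[C:9](=[S:1])[O:7][CH2:4][CH2:3]C#N`

Start with the ring: at the saddle point six reacting atoms, H3, S1, C9, O7, C4 and C3, stand in one ring, and each bond that changes joins two of them in this reaction, `CS[C:9](=[S:1])[O:7][CH2:4][CH2:3]C#N>>CS[C:9]([SH:1])=[O:7].N#C[CH:3]=[CH2:4]`. As drawn, from left to right, this step is a Chugaev elimination.

The starting molecule is `CS[C:9](=[S:1])[O:7][CH2:4][CH2:3]C#N`, neutral as drawn, like both products. Its centre is C9, a carbon with three neighbours: S1 on a carbon-sulfur double bond, O7 on a single bond, and the sulfur of a methylthio group. O7 carries a two-carbon chain. C4 is the methylene carbon bonded to O7, and C3 is the next carbon along, bearing the cyano group, H3 and one further hydrogen. Now trace the bonds from S1: C9, O7, C4, C3, H3. S1 and H3 stand at the two ends of this chain, and in the reactant they share no bond.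

Two molecules come out of this one, and six bonds change on the way. One product is `[CH2:4]=[CH:3]C#N`, acrylonitrile. For it, H3-C3 breaks, C4-O7 breaks, and C3-C4 rises to a double bond, with the cyano group still on C3. The other product is `CS[C:9](=[O:7])[SH:1]`. For it, H3-S1 forms, O7-C9 rises to a double bond, and C9-S1 drops to a single bond. C9 keeps the methylthio group, and S1 now bears the former H3.

In this class one molecule passes through the saddle point; level, geometries and harmonic frequencies: B3LYP-D3(BJ)/def2-SVP, gas phase; both barriers count from the reactant at its lowest located minimum. Added here is the change in zero-point energy, the energy that a molecule's vibrations keep even at absolute zero. This reaction's barrier: 39.3 kcal/mol in electronic energy, 34.1 kcal/mol with zero-point energy; the correction is -5.2 kcal/mol. 109 reactions counted for the class: a median correction of -4.5 kcal/mol, four in five between -5.2 kcal/mol and -3.6 kcal/mol. A margin of 0.9 kcal/mol around the electronic barrier less 4.5 kcal/mol took in at least four in five of these reactions: keep it for a further reaction. Here: 39.3 kcal/mol less 4.5 kcal/mol leaves 34.8 kcal/mol, against 34.1 kcal/mol computed: 0.7 kcal/mol apart, inside the margin.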